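`CC[C:6]1=[CH:3][CH2:2][S:7](=O)(=O)[C@@H:8]1c1ccccc1>>CC/[C:6]([CH:3]=[CH2:2])=[CH:8]/c1ccccc1.O=[S:7]=O`

`O=[S:7]1(=O)[CH2:2][CH:3]=[C:6](c2ncco2)[C@@H:8]1c1ccccc1>>O=[S:7]=O.c1ccc(/[CH:8]=[C:6](/c2ncco2)[CH:3]=[CH2:2])cc1`

Each of the two reactions drawn here, read from left to right, is a cheletropic loss of sulfur dioxide from a 3-sulfolene to a diene.

What stays the same in both: the ring and every atom that reacts. Each reactant is a cyclic sulfone, a five-membered ring of one sulfur and four carbons. Going round it: S7, C2, C3, C6, C8, and back to S7. S7 carries two oxo oxygens. C2 is a methylene, C3 and C6 share the ring double bond, and C8 bears one hydrogen and a phenyl group, and is a stereocentre.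

Two bonds break, C2-S7 and C8-S7, and no atoms that were apart become bonded. Note to self: S7 leaves with both of its oxygens. In the carbon chain that remains, C2-C3 rises to a double bond, C6-C8 rises to a double bond, and C3-C6 drops to a single bond.

The one change is the group on C6. The ethyl member has a two-carbon chain there. The oxazol-2-yl member has a five-membered ring of three carbons, one nitrogen and one oxygen, joined through the carbon between the nitrogen and the oxygen. C6 has no bond to S7 on either side of the arrow. It is the direct neighbour of C8, which loses S7, and its own bonds to C3 and C8 change order.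

Each reaction gives sulfur dioxide and an open-chain diene running C2, C3, C6, C8, with the phenyl group on C8 and the varied group on C6.

Every barrier below is an electronic energy in the gas phase; at 1.0 kcal/mol or less a gap counts as too close to call; the zero of both barriers is the reactant at its lowest located minimum; each structure is the one optimised at B3LYP-D3(BJ)/def2-SVP, whatever the level of its energy.

For the ethyl member the barrier at B3LYP-D3(BJ)/def2-SVP is 20.7 kcal/mol, for the oxazol-2-yl member it is 19.1 kcal/mol, a gap of 1.6 kcal/mol with the oxazol-2-yl member as the lower.

At B3LYP-D3(BJ)/def2-TZVP one finds a barrier of 26.5 kcal/mol for the ethyl member and of 24.5 kcal/mol for the oxazol-2-yl member, a gap of 2.0 kcal/mol with the oxazol-2-yl member as the lower.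

Going from B3LYP-D3(BJ)/def2-SVP to B3LYP-D3(BJ)/def2-TZVP, the barrier of the ethyl member moves by +5.8 kcal/mol, that of the oxazol-2-yl member by +5.4 kcal/mol; the oxazol-2-yl member's barrier less the ethyl member's makes a gap of -1.6 kcal/mol before the change and of -2.0 kcal/mol after, a move of 0.4 kcal/mol.

Taking the counted pairs of the class together, 397 pairs of 293 reactions, the same change of level moves a barrier by 5.1 kcal/mol in the median and a pair's gap by 0.5 kcal/mol, sizes without sign; eight of ten gaps move by 1.2 kcal/mol or less; where the gap is called at B3LYP-D3(BJ)/def2-SVP, in 225 pairs, the order holds at B3LYP-D3(BJ)/def2-TZVP in 183, turns in none and is too close to call in 42; this pair is among those counted.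

Turning to a further pair of the class, the gap at B3LYP-D3(BJ)/def2-TZVP is estimated as the gap at B3LYP-D3(BJ)/def2-SVP, plus or minus 1.2 kcal/mol in eight cases of ten; a barrier by itself moves by 5.1 kcal/mol in the median, at least twice as far as a gap (0.5 kcal/mol); none of these numbers says how accurate either level is.

With 0.4 kcal/mol, the move of this pair's gap lies within the allowance of 1.2 kcal/mol; the oxazol-2-yl member has the lower barrier at B3LYP-D3(BJ)/def2-SVP and at B3LYP-D3(BJ)/def2-TZVP alike: the order holds.

How often such an estimate holds was counted on some computed cases of the class; for further cases it may hold less often.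

Outside that comparison, on the same geometries, the more reliable ωB97M-V/def2-TZVP gives barriers of 36.4 kcal/mol for the ethyl member and 34.0 kcal/mol for the oxazol-2-yl member.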